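`O=[C:4]=[C:1](Cl)Cl.CC(=O)OC[C:6]#[C:2]C`

Start with what sits on the reacting carbons. In the alkyne, C2 carries a methyl group, and C6 carries a methylene that bears the ester group. In the other partner, C1 carries two chlorine atoms, and C4 is the carbonyl carbon, double-bonded to oxygen and to C1. The reaction as drawn is `O=[C:4]=[C:1](Cl)Cl.CC(=O)OC[C:6]#[C:2]C>>CC(=O)OC[C:6]1=[C:2](C)[C:1](Cl)(Cl)[C:4]1=O`.

The step drawn here, read from left to right, is a [2+2] cycloaddition of a ketene with an alkyne to a cyclobutenone.

Reading across the drawing, two bonds form: C1-C2 and C4-C6. C1-C4 drops to a single bond. C6-C2 is a triple bond on the left and a double bond on the right. The product carries a four-membered ring, and the carbonyl group, both chlorine atoms, the methyl group and the ester-bearing methylene all stay attached to that ring.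

Anyone planning this step wants to know the height of its barrier, and a barrier always belongs to some level of theory. The saddle point and the minima on both sides were optimised at B3LYP-D3(BJ)/def2-SVP. Each other level here is a single point on those geometries. Two questions are open. What does a change to ωB97X-D/6-311+G(d,p) or to ωB97X-D/def2-TZVP do to the barrier? And how high is the barrier at each of these levels?

Unless something else is named, barriers are counted from the separated molecules and given in electronic energy, in the gas phase, at B3LYP-D3(BJ)/def2-SVP. Take the first single-point level. Here, from B3LYP-D3(BJ)/def2-SVP to ωB97X-D/6-311+G(d,p)//B3LYP-D3(BJ)/def2-SVP the barrier, counted from the separated molecules, rises by 4.6 kcal/mol; both barriers are in electronic energy in the gas phase. Now for the second one: from B3LYP-D3(BJ)/def2-SVP to ωB97X-D/def2-TZVP//B3LYP-D3(BJ)/def2-SVP the barrier, counted from the separated molecules, rises by 6.6 kcal/mol; both barriers are in electronic energy in the gas phase.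

With those shifts stated, the barriers themselves come next. On the geometries optimised at B3LYP-D3(BJ)/def2-SVP, the saddle point's and those of the minima on both sides, the barrier in electronic energy above the separated molecules in the gas phase comes to 6.5 kcal/mol at B3LYP-D3(BJ)/def2-SVP, 11.1 kcal/mol at ωB97X-D/6-311+G(d,p) and 13.1 kcal/mol at ωB97X-D/def2-TZVP.

That leaves the other end of the step, the finished ring set against the two starting molecules. What is the energy change for the whole conversion? The calculation arrives at a reaction energy that comes to -62.7 kcal/mol in electronic energy between the separate, relaxed molecules of the two sides at B3LYP-D3(BJ)/def2-SVP in the gas phase. Next in the same order of levels stands a reaction energy that comes to -63.6 kcal/mol in electronic energy between the separate, relaxed molecules of the two sides at ωB97X-D/6-311+G(d,p)//B3LYP-D3(BJ)/def2-SVP in the gas phase. The last entry is a reaction energy that comes to -59.6 kcal/mol in electronic energy between the separate, relaxed molecules of the two sides at ωB97X-D/def2-TZVP//B3LYP-D3(BJ)/def2-SVP in the gas phase.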